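`C[C:1]#[N+:2][C-:7](c1cccc(C#N)c1)[CH:8]=[CH2:3]`

Which bonds change in the step below, and between which labelled atoms? A methyl group sits on C1, while C7 carries a meta-cyanophenyl ring and a vinyl unit made up of C8 and C3, in the reaction as drawn: `C[C:1]#[N+:2][C-:7](c1cccc(C#N)c1)[CH:8]=[CH2:3]>>C[C:1]1=[N:2][C:7](c2cccc(C#N)c2)=[CH:8][CH2:3]1`. The step drawn here, read from left to right, is a 1,5-electrocyclisation of a C-vinyl nitrile ylide.

The reactant is an open chain running from C1 through N2, C7 and C8 to C3, and its one ring is the aryl ring on C7. C1 is triple-bonded to N2, which bears a formal positive charge. N2 is joined to C7, which bears a formal negative charge. C8 holds one hydrogen and is double-bonded to C3, a methylene end. The product has no formal charges, and its new five-membered ring consists of C1, N2, C7, C8 and C3, with nitrogen as the one atom in the ring that is not carbon. On the product side one bond is new: C1-C3 closes the ring, joining the methyl-bearing carbon to the methylene end of the vinyl unit. No bond is gone. C1-N2, triple in the reactant, is drawn double in the product. C8-C3 drops to a single bond. C7-C8 rises to a double bond.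

All energies are electronic energies in the gas phase; by reaction energy is meant the difference between the reactant and the product, each at its lowest located minimum; the two levels differ in how the energy is computed, not in the structures: the geometries are those of B3LYP-D3(BJ)/def2-SVP. From M06-2X/def2-TZVP to ωB97M-V/def2-TZVP this step's reaction energy goes from -48.4 kcal/mol to -52.5 kcal/mol: a shift of -4.1 kcal/mol. In this class, with 99 steps counted, the shift has a median of -3.9 kcal/mol, eight of ten from -4.2 kcal/mol to -3.2 kcal/mol; among those counted, this step lies inside that span. Given a further step of the class, its reaction energy at M06-2X/def2-TZVP less 3.9 kcal/mol stands for the one at ωB97M-V/def2-TZVP, usually to within 0.7 kcal/mol, as far as that span reaches from the median; the margin tells how well the one level can stand in for the other in this class, not how accurate either is. On this step: -48.4 kcal/mol less 3.9 kcal/mol gives -52.3 kcal/mol; the calculation at ωB97M-V/def2-TZVP has -52.5 kcal/mol; the two values lie 0.2 kcal/mol apart, inside the margin.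

How often such an estimate holds was counted on some computed cases of the class; for further cases it may hold less often.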